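`c1cc([C:5]#[N+:3][S-:8])ccc1C1CC1.[CH:6]#[CH:7]`

The question is how high the barrier of the step below stands, and how far that number differs from level to level on one set of optimised structures.

C5 carries a benzene ring that holds a cyclopropyl group at the para position, and C5 is bonded to N3, which is bonded to the terminal S8. As drawn, N3 has a formal positive charge and S8 a formal negative charge. On the other partner, C6 and C7 each carry one hydrogen and nothing else. The reaction is `c1cc([C:5]#[N+:3][S-:8])ccc1C1CC1.[CH:6]#[CH:7]>>c1cc(-[c:5]2[n:3][s:8][cH:7][cH:6]2)ccc1C1CC1`. As drawn, from left to right, this step is a 1,3-dipolar cycloaddition of a nitrile sulfide to an alkyne. C5-C6 forms and S8-C7 forms. The product holds a five-membered ring.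

The saddle point and the minima on both sides were optimised at B3LYP-D3(BJ)/def2-SVP in the gas phase, and every other level is a single point on those structures. How high is the barrier at each level, and how far does each level stand from the geometry's own? For what follows, energies are given in electronic energy at B3LYP-D3(BJ)/def2-SVP in the gas phase, unless something else is named, and a barrier is counted from the separated molecules.

Start with the level that changes the basis set alone: going from B3LYP-D3(BJ)/def2-SVP to B3LYP-D3(BJ)/def2-TZVP//B3LYP-D3(BJ)/def2-SVP, in electronic energy in the gas phase, raises the barrier, counted from the separated molecules, by 2.0 kcal/mol. Within the same family of functional, going from B3LYP-D3(BJ)/def2-SVP to B3LYP/6-31G(d)//B3LYP-D3(BJ)/def2-SVP, in electronic energy in the gas phase, raises the barrier, counted from the separated molecules, by 5.6 kcal/mol. Turning to another functional and taking its two basis sets in turn, going from B3LYP-D3(BJ)/def2-SVP to M06-2X/6-31G(d)//B3LYP-D3(BJ)/def2-SVP, in electronic energy in the gas phase, raises the barrier, counted from the separated molecules, by 3.7 kcal/mol. With its second basis set, going from B3LYP-D3(BJ)/def2-SVP to M06-2X/6-311+G(d,p)//B3LYP-D3(BJ)/def2-SVP, in electronic energy in the gas phase, raises the barrier, counted from the separated molecules, by 4.8 kcal/mol. The remaining functional brings one level: going from B3LYP-D3(BJ)/def2-SVP to ωB97X-D/6-311+G(d,p)//B3LYP-D3(BJ)/def2-SVP, in electronic energy in the gas phase, raises the barrier, counted from the separated molecules, by 5.3 kcal/mol.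

Now the barriers themselves, in the same order. The series starts from a barrier of 6.7 kcal/mol in electronic energy above the separated molecules at B3LYP-D3(BJ)/def2-SVP in the gas phase. The change of basis set leaves a barrier of 8.6 kcal/mol in electronic energy above the separated molecules at B3LYP-D3(BJ)/def2-TZVP//B3LYP-D3(BJ)/def2-SVP in the gas phase. The next single point gives a barrier of 12.3 kcal/mol in electronic energy above the separated molecules at B3LYP/6-31G(d)//B3LYP-D3(BJ)/def2-SVP in the gas phase. The following pair opens with a barrier of 10.4 kcal/mol in electronic energy above the separated molecules at M06-2X/6-31G(d)//B3LYP-D3(BJ)/def2-SVP in the gas phase. Its partner shows a barrier of 11.5 kcal/mol in electronic energy above the separated molecules at M06-2X/6-311+G(d,p)//B3LYP-D3(BJ)/def2-SVP in the gas phase. The series closes with a barrier of 12.0 kcal/mol in electronic energy above the separated molecules at ωB97X-D/6-311+G(d,p)//B3LYP-D3(BJ)/def2-SVP in the gas phase.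

What separates the two sides of the reaction at these levels? The calculation starts from a reaction energy of -81.8 kcal/mol in electronic energy between the separate, relaxed molecules of the two sides at B3LYP-D3(BJ)/def2-SVP in the gas phase. The same order continues with a reaction energy of -78.9 kcal/mol in electronic energy between the separate, relaxed molecules of the two sides at B3LYP-D3(BJ)/def2-TZVP//B3LYP-D3(BJ)/def2-SVP in the gas phase. Next stands a reaction energy of -76.6 kcal/mol in electronic energy between the separate, relaxed molecules of the two sides at B3LYP/6-31G(d)//B3LYP-D3(BJ)/def2-SVP in the gas phase. The following pair begins with a reaction energy of -84.3 kcal/mol in electronic energy between the separate, relaxed molecules of the two sides at M06-2X/6-31G(d)//B3LYP-D3(BJ)/def2-SVP in the gas phase. Its partner has a reaction energy of -79.4 kcal/mol in electronic energy between the separate, relaxed molecules of the two sides at M06-2X/6-311+G(d,p)//B3LYP-D3(BJ)/def2-SVP in the gas phase. The remaining single point yields a reaction energy of -82.9 kcal/mol in electronic energy between the separate, relaxed molecules of the two sides at ωB97X-D/6-311+G(d,p)//B3LYP-D3(BJ)/def2-SVP in the gas phase.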